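Question: which bonds change in `C[C@@H:6]1[O:2][CH:5]=[C:8]1OC(F)(F)F>>C/[CH:6]=[C:8](\OC(F)(F)F)[CH:5]=[O:2]`, and what barrier does this step carry?

The step drawn here, read from left to right, is a four-electron ring opening of a 2H-oxete.

One bond has to be broken, O2-C6, and no bond between previously unbonded atoms has to be made. The other three changes concern bonds already present. O2-C5 rises to a double bond. C8-C6 rises to a double bond. C5-C8 drops to a single bond. These four bonds are the four bonds of the ring in the reactant, and every bond outside that ring stays as drawn.

The reactant `C[C@@H:6]1[O:2][CH:5]=[C:8]1OC(F)(F)F` holds a four-membered ring with the atoms O2, C5, C8 and C6 in that sequence. O2 is the ring oxygen, bonded to C5 and to C6. C5 and C8 share the one double bond of the ring, and C8 and C6 share a single bond. C5 carries one hydrogen. C8 carries a trifluoromethoxy group, attached through its own oxygen, which stands outside the ring. C6 is the saturated ring carbon: it carries a methyl group and one hydrogen, and it is a stereocentre with its configuration drawn.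

The product `C/[CH:6]=[C:8](/[CH:5]=[O:2])OC(F)(F)F` is an open chain with an aldehyde group: O2 is now the carbonyl oxygen, bonded to C5 alone, and C5 keeps its hydrogen. C6 now bears no oxygen and is a stereocentre no longer. Across the new carbon-carbon double bond, the drawn structure places the methyl group on C6 and the trifluoromethoxy group on C8 on the same side, with the aldehyde carbon C5 on the opposite side from the methyl group.

Both barriers count from the reactant at its lowest located minimum, at B3LYP-D3(BJ)/def2-SVP in the gas phase, with geometries and harmonic frequencies of that level; in this class one molecule passes through the saddle point.

The energy that vibrations keep at absolute zero, the zero-point energy, differs between starting point and saddle point: that difference is added.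

This reaction's barrier: 22.6 kcal/mol in electronic energy, 20.7 kcal/mol with zero-point energy; the correction is -1.9 kcal/mol.

212 reactions counted for the class: a median correction of -1.8 kcal/mol, four in five between -2.0 kcal/mol and -1.3 kcal/mol.

Among these reactions a correction of -1.8 kcal/mol brought the electronic barrier to the one with zero-point energy, within a margin of 0.5 kcal/mol, in at least four cases in five.

What the median correction gives here, 20.8 kcal/mol, misses the computed 20.7 kcal/mol by 0.1 kcal/mol: inside the margin.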